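`[CH:5]#[N+:2][NH-:1].CCC[CH:8]=[CH2:7]`

C5-C8 and N1-C7 are the two bonds that form in `[CH:5]#[N+:2][NH-:1].CCC[CH:8]=[CH2:7]>>CCC[C@H:8]1[CH:5]=[N:2][NH:1][CH2:7]1`. The drawing breaks none outright. The step drawn here, read from left to right, is a 1,3-dipolar cycloaddition of a nitrile imine to an alkene. On the left stands the nitrile imine `[CH:5]#[N+:2][NH-:1]`: C5 carries one hydrogen and a triple bond to N2, N2 carries the formal positive charge, and N1 carries the formal negative charge and one hydrogen. Beside it stands the alkene `[CH2:7]=[CH:8]CCC`, a pentene with its double bond at the chain end: C7 is the terminal methylene carbon, and C8 carries one hydrogen and a propyl chain. On the right stands one molecule, `CCC[C@H:8]1[CH:5]=[N:2][NH:1][CH2:7]1`, a neutral five-membered ring of C5, N2, N1, C7 and C8. C8-C7 drops to a single bond. C5-N2, a triple bond on the left, is a double bond in the ring. The product has no formal charges, and C8 is a stereocentre, drawn as one configuration. Reaction energies are differences between the separate, relaxed molecules of the two sides; the energies are electronic, in the gas phase; the geometries come from B3LYP-D3(BJ)/def2-SVP and stay the same at both levels. From B3LYP-D3(BJ)/def2-SVP to B3LYP-D3(BJ)/def2-TZVP this step's reaction energy goes from -62.1 kcal/mol to -56.4 kcal/mol, a shift of +5.7 kcal/mol. Within the class, over 323 counted steps, the same change of level shifts the reaction energy by +6.8 kcal/mol in the median, by +5.8 kcal/mol to +9.1 kcal/mol in eight of ten; this step is among those counted and lies under that span. Given a further step of the class, the estimate of the reaction energy at B3LYP-D3(BJ)/def2-TZVP is the value at B3LYP-D3(BJ)/def2-SVP plus 6.8 kcal/mol, allowing 2.3 kcal/mol, as far as that span reaches from the median; it is the shift's spread that the margin measures: how near either level comes to the true value is another matter. This step by the rule: -62.1 kcal/mol plus 6.8 kcal/mol comes to -55.3 kcal/mol; the calculation at B3LYP-D3(BJ)/def2-TZVP has -56.4 kcal/mol, a gap of 1.1 kcal/mol, inside the margin; a step beyond the span's end nearer the median can still lie inside the margin, which is the span's longer side. B3LYP-D3(BJ)/def2-TZVP puts this step's reaction energy too high: on the same geometries ωB97M-V/def2-TZVP gives -67.3 kcal/mol.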